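Student: Both folds of this rearrangement make and break the same bonds, so what sets the boat and the chair apart, and how high is each barrier?

Start with what the drawing tells you. The reactant is `C[C:9]([O:4][CH2:5][CH:2]=[CH2:3])=[CH2:8]`, and the whole change reads `C[C:9]([O:4][CH2:5][CH:2]=[CH2:3])=[CH2:8]>>C[C:9](=[O:4])[CH2:8][CH2:3][CH:2]=[CH2:5]`. O4 links two three-atom pieces. One piece is the allyl group made of C5, C2 and C3, which carries only hydrogens. The other piece is C9 with its methylene end C8, and C9 also carries a methyl group that stands outside the set of reacting atoms. C8-C3 forms. O4-C5 breaks. C9-O4 rises to a double bond and C5-C2 rises to a double bond, while C8-C9 drops to a single bond and C2-C3 drops to a single bond. The product is the ketone `C[C:9](=[O:4])[CH2:8][CH2:3][CH:2]=[CH2:5]`. At the transition state the reacting atoms form a ring of six atoms, and the two paths go by the shape of that ring: boat and chair. Their lists of changing bonds are identical.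

What would one say from the structures alone? The forecaster reasoned that the methyl group on C9 would affect both paths in the same way. It reasoned that nothing else on the reacting carbons should upset the ordering of the two shapes. The forecaster pictured the two three-atom pieces as staggered in the chair and eclipsed in the boat, and it thought that the boat would also bring C2 and C9 closer. The forecaster expected that the chair path would have the clearly lower barrier, and it thought that oxygen in the ring would trim the penalty of an all-carbon ring only slightly.

Before any energy, a word on conventions: energies are given in electronic energy at ωB97M-V/def2-TZVP//B3LYP-D3(BJ)/def2-SVP in the gas phase, unless something else is named, and a barrier is counted from the reactant at its lowest located minimum. On the order of the two barriers, the blind forecast that the chair path would have the lower barrier holds: the barrier in electronic energy above the reactant at its lowest located minimum at ωB97M-V/def2-TZVP//B3LYP-D3(BJ)/def2-SVP in the gas phase on the chair path, 32.5 kcal/mol, is lower than that on the boat path, 36.4 kcal/mol. For the size of the difference: the blind forecast of 6.0 kcal/mol for the gap by which the chair path would lie below the other, both barriers taken in electronic energy above the reactant at its lowest located minimum at ωB97M-V/def2-TZVP//B3LYP-D3(BJ)/def2-SVP in the gas phase, came out 2.1 kcal/mol too large.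

Now follow each path to its saddle point. The optimised boat structure shows lengths of 2.40 Å for C8-C3 and 1.94 Å for O4-C5 at the boat transition state. The chair counterpart has lengths of 2.32 Å for C8-C3 and 1.88 Å for O4-C5 at the chair transition state. To speak of how far each bond has come we need a measure: the bond orders are of Wiberg's kind, in the IAO basis and the charges are IAO charges, at B3LYP-D3(BJ)/def2-SVP. By that measure, at the boat transition state, C8-C3 is less advanced than O4-C5, and at the chair transition state, C8-C3 is less advanced than O4-C5. As for the place of the saddle point along the way, the transition state is central in both paths.

With both saddle points described, the verdict can be given from the common zero: the barrier in electronic energy above the reactant at its lowest located minimum at ωB97M-V/def2-TZVP//B3LYP-D3(BJ)/def2-SVP in the gas phase of the boat path lies 3.9 kcal/mol above that of the chair path. In the calculation, the chair path is favoured over the boat path, of the paths computed. Both paths end in the same ketone, and the reaction energy in electronic energy between the separate, relaxed molecules of the two sides at ωB97M-V/def2-TZVP//B3LYP-D3(BJ)/def2-SVP in the gas phase on the chair path, -19.9 kcal/mol, and that on the boat path, -19.9 kcal/mol, are about the same.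

Next, where do the two transition states part company? One place to look is the distribution of charge, where the two paths are about the same in the charge on C8, the charge on O4, the charge on C5 and the charge on C3, all at the transition state. Another is the breaking bond, for which O4-C5 at the chair transition state, 1.88 Å, is shorter than that bond at the boat transition state, 1.94 Å. The geometry's own method can be asked as well, and there the barrier in electronic energy above the reactant at its lowest located minimum at B3LYP-D3(BJ)/def2-SVP in the gas phase on the boat path, 31.0 kcal/mol, is higher than that on the chair path, 27.9 kcal/mol.

And the length of the forming bond at the transition state?

In this pair the lower barrier in electronic energy above the reactant at its lowest located minimum at ωB97M-V/def2-TZVP//B3LYP-D3(BJ)/def2-SVP in the gas phase goes with the shorter C8-C3 distance at the transition state.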